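Begin with what sits on the reacting atoms in this drawing: `[CH:6]#[N+:4][NH-:9].CCC[CH:7]=[CH2:2]>>CCC[C@H:7]1[CH:6]=[N:4][NH:9][CH2:2]1`. The step drawn here, read from left to right, is a 1,3-dipolar cycloaddition of a nitrile imine to an alkene.

Take the left-hand molecule. What does it carry? Two hydrogens: one on C6 and one on N9, while N4, between them, bears none. The drawing puts a formal positive charge on N4 and a formal negative charge on N9, and a triple bond joins C6 to N4. N4-N9 is drawn as a single bond on both sides of the arrow.

Now turn to the alkene. Its double bond joins C7 and C2. C2 is a methylene end, with two hydrogens and no other substituent. C7 bears one hydrogen and a straight propyl chain, whose three carbons carry no labels in the drawing.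

Which atoms meet? The labels tell you. C6 joins C7, the carbon with the propyl chain, and C6-C7 forms. N9 joins the methylene end, and N9-C2 forms. Two bonds form, then, each linking one end of the three-atom chain to one carbon of the double bond. What else changes? C7-C2 drops to a single bond, and C6-N4, a triple bond on the left, is a double bond on the right.

What is new in the product? It has a five-membered ring and no formal charges. C6 and N9 each keep their hydrogen, C2 keeps two, and C7, now a stereocentre drawn with one configuration, bears its hydrogen and the propyl chain.

Electronic energies in the gas phase, barriers from the separated molecules; both levels on geometries from B3LYP-D3(BJ)/def2-SVP. This step's barrier reads 10.3 kcal/mol at M06-2X/def2-TZVP and 9.2 kcal/mol at ωB97M-V/def2-TZVP, a move by -1.1 kcal/mol. Over 173 steps of the class, computed alike, that change has a median of -1.2 kcal/mol; its middle eight tenths run from -1.7 kcal/mol to -0.7 kcal/mol: this step lies inside that span. A next step of this class computed alike: its barrier at M06-2X/def2-TZVP plus the class's median, give or take 0.5 kcal/mol, is what to expect at ωB97M-V/def2-TZVP: it held in eight of ten or more of these steps. On this step itself 10.3 kcal/mol with the median added gives 9.1 kcal/mol, 0.1 kcal/mol from the 9.2 kcal/mol at ωB97M-V/def2-TZVP: within that allowance; with nothing added the two barriers lie 1.1 kcal/mol apart; this step is one of the 173 steps counted.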